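Given `COC[CH2:5][C:8][O:7]C>>COC/[CH:5]=[CH:8]\[O:7]C`, what does it cost to carry H5 from C5 to C8, and where does the step end?

As drawn, from left to right, this step is a 1,2-shift of hydrogen in a singlet carbene.

Start from the drawing. C8, the carbene carbon, is bonded to two atoms, C5 and O7, and O7 carries a methyl group. C5 carries H5, one other hydrogen and a methoxymethyl group. In the product, C8 carries the former H5 and O7 and is doubly bonded to C5, which keeps its other hydrogen and the methoxymethyl group. H5-C8 forms, H5-C5 breaks, and C5-C8 rises to a double bond. O7-C8 is drawn single on both sides, and the methoxy group stands directly on the atom that receives the hydrogen. That leaves three questions on the structure of the saddle point. How long are the two bonds to H5, and how far has each changed? What becomes of C5-C8 and O7-C8 there? Which way does charge shift among H5, C5 and C8?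

Take the lengths. The path opens with H5-C5 measuring 1.11 Å at the reactant end of the path and closes with H5-C8 measuring 1.10 Å at the product end of the path. Between these ends, the optimised saddle point has H5-C8 at 1.31 Å and H5-C5 at 1.35 Å at the transition state, along with a single imaginary frequency of 1343i cm-1. In that mode, H5-C5 makes up 64% of the stretching of the two forming and breaking bonds in the imaginary mode.

For the extent of change, by bond order is meant the Wiberg bond order in the IAO basis, by charge the IAO charge, at B3LYP-D3(BJ)/def2-SVP. The computed structure has an H5-C8 bond order of 0.48 at the transition state and an H5-C5 bond order of 0.42. H5-C8 stands at 50% of its change in bond order, and H5-C5 stands at 54% of its change in bond order. The pair carries a synchronicity of 0.97 at the transition state. The saddle point is central, and the path has a single stage.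

What of the two bonds that H5 never touches? The same geometry has a C5-C8 bond order of 1.46 at the transition state and an O7-C8 bond order of 1.14.

Now the charges on the three atoms at the centre of the shift. The path starts from H5 with a charge of 0.16 e at the reactant end of the path, C5 with a charge of -0.27 e and C8 with a charge of -0.06 e. Then come H5 with a charge of 0.21 e at the transition state, C5 with a charge of -0.14 e and C8 with a charge of -0.14 e.

That settles the structure, and the cost remains: how high is the climb, and where does it lead? Unless something else is named, an energy here is an electronic energy at ωB97X-D/def2-TZVP on geometries from B3LYP-D3(BJ)/def2-SVP in the gas phase, and a barrier is counted from the minimum at the reactant end of the path. The calculation gives a barrier in electronic energy above the minimum at the reactant end of the path at ωB97X-D/def2-TZVP//B3LYP-D3(BJ)/def2-SVP in the gas phase that comes to 22.4 kcal/mol. For the step from end to end, the computed result is a reaction energy in electronic energy between the minima at the two ends of the path at ωB97X-D/def2-TZVP//B3LYP-D3(BJ)/def2-SVP in the gas phase that comes to -39.5 kcal/mol.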